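Question: how does the acyl carbon of `CC1=CC2C(=O)CC2C1` move from one end of the allyl unit to the other, in what sequence do the bonds change, and how high is the barrier?

Start with the drawn structures. In the reactant, written with labels as `C[C:1]1=[CH:6][CH:9]2C(C[C:5]2=O)C1`, C5 is a carbonyl carbon inside a four-membered ring. It is bonded to C9, and C9 sits next to the alkene made of C6 and C1. C1 carries the methyl group. In the product `C[C:1]12CC(C[C:5]1=O)[CH:9]=[CH:6]2` the carbonyl carbon is attached to C1, which now has four carbon neighbours. The bond list is short. C5-C9 breaks and C1-C5 forms. C1-C6 drops to a single bond, while C6-C9 rises to a double bond. The reacting atoms C1, C6, C9 and C5 make up a ring of four atoms at the saddle point.

What would one expect from these structures alone? The forecaster reasoned that C5-C9 should stretch cheaply, because it lies in the small ring and next to the alkene. It expected the fragments so released to be an allyl unit and an acyl centre with radical-like character. The forecaster argued that C1 should accept the new bond reluctantly, since C1 carries the methyl group and must become quaternary. From this it expected C5-C9 to change before C1-C5. The forecaster pictured the acyl carbon sliding across the allyl unit beyond the saddle point, so that the path would run in two stages over one transition state. It thought the gain from opening the small ring would be partly offset in the bridged product, so the transition state should lie midway. For the barrier it expected a demanding value softened by the ring opening and the allyl stabilisation.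

Now follow the path. Two conventions are needed: the level is B3LYP-D3(BJ)/def2-SVP in the gas phase and the energies are given in electronic energy, unless something else is named; a barrier is counted from the minimum at the reactant end of the path. Also, the bond orders are of Wiberg's kind, in the IAO basis and the charges are IAO charges.

At the reactant end, look at the two distances from C5: at 1% of the stretch of the path in which the bonds change the electronic energy at B3LYP-D3(BJ)/def2-SVP in the gas phase is 18.5 kcal/mol above the minimum at the reactant end of the path, with C1-C5 at 2.71 Å (bond order 0.05), C5-C9 at 1.61 Å (0.86).

The next thing to locate is the top of the profile. There the calculation yields a barrier in electronic energy above the minimum at the reactant end of the path at B3LYP-D3(BJ)/def2-SVP in the gas phase that comes to 49.0 kcal/mol. A single point on the same geometry gives a barrier in electronic energy above the minimum at the reactant end of the path at ωB97M-V/def2-TZVP//B3LYP-D3(BJ)/def2-SVP in the gas phase that comes to 52.4 kcal/mol. On the height, the blind forecast of 38.0 kcal/mol for the barrier in electronic energy above the minimum at the reactant end of the path at B3LYP-D3(BJ)/def2-SVP in the gas phase lies 11.0 kcal/mol under the calculated value.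

Where does this saddle point lie? The transition state comes at 45% of the stretch of the path in which the bonds change. The blind forecast that the transition state would be central holds: judged by how far the bond changes have come, the transition state is central.

Do the two bonds at C5 change as one? C5-C9 is further along than C1-C5 at the transition state. Regarding the sequence, the blind forecast that C5-C9 would change before C1-C5 along the path holds: along the path C1-C5 lags behind C5-C9.

How is the profile built? The forecast that the path would run in two stages does not hold: the path has a single stage.

Finally, look at the same two distances from C5 near the product end: at 97% of the stretch of the path in which the bonds change the electronic energy at B3LYP-D3(BJ)/def2-SVP in the gas phase is 11.1 kcal/mol above the minimum at the reactant end of the path, with C1-C5 at 1.70 Å (bond order 0.82), C5-C9 at 2.50 Å (0.05).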